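`N#C[C@H:3]([CH2:4]C(F)(F)F)[O:1][CH:8]=[O:7]>>N#C/[CH:3]=[CH:4]\C(F)(F)F.[O:1]=[CH:8][OH:7]`

`CO[CH2:4][C@H:3](C#N)[O:1][CH:8]=[O:7]>>CO/[CH:4]=[CH:3]\C#N.[O:1]=[CH:8][OH:7]`

Each of the two reactions drawn here, read from left to right, is an ester pyrolysis (syn elimination of an acid from a carboxylic or carbonic ester).

What stays the same in both reactions is the reacting core. In the trifluoromethyl member and in the methoxy member alike, the molecule is a formate ester: C3 bears a cyano group, one hydrogen and the ester oxygen O1, and O1 is joined to the formyl carbon C8, which carries the carbonyl oxygen O7. C3 is bonded to C4, and C4 holds the hydrogen H4. In both reactions the H4-O7 bond forms, while the H4-C4 and C3-O1 bonds break. The reacting atoms C3, C4, H4, O7, C8 and O1 form a ring of six atoms at the transition state. C4-C3 rises to a double bond, O1-C8 rises to a double bond, and C8-O7 drops to a single bond. The one group that is changed stands on C4: a trifluoromethyl group in the trifluoromethyl member, a methoxy group, joined through its oxygen, in the methoxy member. C4 belongs to the reacting ring as the carbon whose bond to H4 breaks; the changed group stands outside that ring. Each reaction gives formic acid, with O1 as its carbonyl oxygen and the former H4 on O7, and an alkene between C3 and C4 that keeps the cyano group on C3 and the changed group on C4.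

No lower barrier is named where the two lie within 1.0 kcal/mol; either member's barrier starts from the reactant at its lowest located minimum; one set of geometries, from B3LYP-D3(BJ)/def2-SVP, serves both levels; all barriers here are electronic energies in the gas phase.

The barriers at B3LYP-D3(BJ)/def2-SVP are 47.6 kcal/mol for the trifluoromethyl member and 49.8 kcal/mol for the methoxy member, a gap of 2.2 kcal/mol with the trifluoromethyl member as the lower.

At B3LYP-D3(BJ)/def2-TZVP, the trifluoromethyl member has a barrier of 47.7 kcal/mol and the methoxy member one of 49.3 kcal/mol; the trifluoromethyl member's is the lower by 1.6 kcal/mol.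

From B3LYP-D3(BJ)/def2-SVP to B3LYP-D3(BJ)/def2-TZVP the trifluoromethyl member's barrier moves by +0.1 kcal/mol and the methoxy member's by -0.5 kcal/mol; with its sign, as the methoxy member's barrier less the trifluoromethyl member's, the gap reads +2.2 kcal/mol and then +1.6 kcal/mol: a move of 0.6 kcal/mol.

With 204 pairs of 220 reactions of this class counted, by size, the median move is 1.0 kcal/mol for a barrier and 0.5 kcal/mol for a gap, and eight gaps of ten move by 1.2 kcal/mol or less; of the 146 pairs with a called gap at B3LYP-D3(BJ)/def2-SVP the order is the same at B3LYP-D3(BJ)/def2-TZVP for 132, the other way round for none and too close to call for 14; this pair is among those counted.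

Turning to a further pair of the class, the gap at B3LYP-D3(BJ)/def2-SVP stands for the gap at B3LYP-D3(BJ)/def2-TZVP, give or take 1.2 kcal/mol in eight cases of ten; a single barrier is another matter: its median move, 1.0 kcal/mol, is at least twice the gap's, 0.5 kcal/mol; these numbers are on the change of level alone, not on how true either level is.

With 0.6 kcal/mol, the move of this pair's gap lies within the allowance of 1.2 kcal/mol; and the order stands: the lower barrier is the trifluoromethyl member's at B3LYP-D3(BJ)/def2-SVP and at B3LYP-D3(BJ)/def2-TZVP.

How often such an estimate holds was counted on some computed cases of the class; for further cases it may hold less often.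

On the same geometries the more reliable ωB97M-V/def2-TZVP gives barriers of 52.8 kcal/mol for the trifluoromethyl member and 56.6 kcal/mol for the methoxy member.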